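`C[S:8]C.Clc1ccc([C:4](=[O:1])[O:9][OH:3])cc1`

Notes to self, starting from the drawing. S8 carries two methyl groups and nothing else. On the other partner, O3 sits between H3 and O9, O9 is bonded to C4, and C4 carries the carbonyl oxygen O1 and a benzene ring with a chlorine para to it.

As drawn: `C[S:8]C.Clc1ccc([C:4](=[O:1])[O:9][OH:3])cc1>>C[S:8](C)=[O:3].Clc1ccc([C:4]([OH:1])=[O:9])cc1`.

As drawn, from left to right, this step is an oxidation of a sulfide or thiophene at sulfur by a peracid.

Reading the two sides against each other: S8-O3 forms, H3-O1 forms, O3-H3 breaks and O3-O9 breaks, while C4-O1 drops to a single bond and O9-C4 rises to a double bond.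

The forecaster reasoned that S8 with its lone pairs would attack O3 as the nucleophile. It reasoned that the weak O3-O9 bond would break in the same motion that moves H3 to O1. The forecaster pictured a compact cyclic arrangement with O1 as the internal proton acceptor. It argued that this would avoid charge separation and keep the barrier down even in the gas phase. The forecaster expected the chlorine on the ring to make O3 a slightly better electrophile. The forecaster reasoned that the reaction energy would come from trading a weak oxygen-oxygen single bond for a strong sulfur-oxygen bond. It thought the carbon-oxygen double and single bonds would merely swap between O1 and O9 with no net loss. It expected a strongly exothermic step.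

Now, how high is the barrier, and which barrier do I mean? Energies are given in electronic energy at ωB97M-V/def2-TZVP//B3LYP-D3(BJ)/def2-SVP in the gas phase, unless something else is named, and a barrier is counted from the separated molecules.

The calculation gives a barrier of 13.0 kcal/mol in electronic energy above the separated molecules at ωB97M-V/def2-TZVP//B3LYP-D3(BJ)/def2-SVP in the gas phase.

The blind forecast of 13.0 kcal/mol for the barrier in electronic energy above the separated molecules at ωB97M-V/def2-TZVP//B3LYP-D3(BJ)/def2-SVP in the gas phase came out exactly right, which counts as a hit.

Zero-point energy is the next kind to bring in, and the saddle point carries a barrier of 12.8 kcal/mol in electronic energy with zero-point energy above the separated molecules at ωB97M-V/def2-TZVP//B3LYP-D3(BJ)/def2-SVP in the gas phase.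

The enthalpy of activation is the heat taken up at constant pressure on going from reactants to transition state: electronic energy plus zero-point and thermal terms.

Here the step has a barrier of 12.9 kcal/mol in enthalpy above the separated molecules at ωB97M-V/def2-TZVP//B3LYP-D3(BJ)/def2-SVP in the gas phase.

Then free energy, where the step shows a barrier of 23.0 kcal/mol in free energy (harmonic, 1 atm) above the separated molecules at ωB97M-V/def2-TZVP//B3LYP-D3(BJ)/def2-SVP in the gas phase.

Seen as a shift, going from electronic energy to free energy (harmonic, 1 atm) at B3LYP-D3(BJ)/def2-SVP in the gas phase raises the barrier, counted from the separated molecules, by 10.0 kcal/mol.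

The treatment of the low modes comes next, and the saddle point now carries a barrier of 24.6 kcal/mol in free energy (low modes after Grimme, 1 atm) above the separated molecules at ωB97M-V/def2-TZVP//B3LYP-D3(BJ)/def2-SVP in the gas phase.

The standard state is the last thing to vary. The harmonic treatment has a barrier of 21.1 kcal/mol in free energy (harmonic, 1 M) above the separated molecules at ωB97M-V/def2-TZVP//B3LYP-D3(BJ)/def2-SVP in the gas phase. The Grimme treatment has a barrier of 22.7 kcal/mol in free energy (low modes after Grimme, 1 M) above the separated molecules at ωB97M-V/def2-TZVP//B3LYP-D3(BJ)/def2-SVP in the gas phase.

Where does the step lead?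

The path ends with a -46.0 kcal/mol reaction energy in electronic energy between the minima at the two ends of the path at B3LYP-D3(BJ)/def2-SVP in the gas phase.

It also ends with a -56.2 kcal/mol reaction energy in electronic energy between the minima at the two ends of the path at ωB97M-V/def2-TZVP//B3LYP-D3(BJ)/def2-SVP in the gas phase.

The two sides show a -45.3 kcal/mol reaction energy in electronic energy between the separate, relaxed molecules of the two sides at ωB97M-V/def2-TZVP//B3LYP-D3(BJ)/def2-SVP in the gas phase.

The blind forecast of -52.0 kcal/mol for the reaction energy in electronic energy between the separate, relaxed molecules of the two sides at ωB97M-V/def2-TZVP//B3LYP-D3(BJ)/def2-SVP in the gas phase came out 6.7 kcal/mol too low.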